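Notes to self on one step, `C/[C:9](=C/[N:5]=[O:2])[CH2:8]C>>C/[C-:9]=C\[N+:5](=[O:2])[CH2:8]C`. Reading the reactant `C[CH2:8]/[C:9](C)=C\[N:5]=[O:2]` as drawn: C9 is an alkene carbon that carries a methyl group and an ethyl group, and C8 is the methylene carbon of that ethyl group. The other alkene carbon bears the nitroso group, with N5 doubly bonded to O2. So C8 and N5 sit at the two ends of a short chain that runs through C9 and the neighbouring alkene carbon.

In the product `C/[C-:9]=C\[N+:5](=[O:2])[CH2:8]C` the ethyl group has moved. The bond C8-C9 breaks, and the bond C8-N5 forms. As drawn, C9 is left with a formal negative charge and keeps only its methyl group and the alkene bond, while N5 takes a formal positive charge and now holds the ethyl group, O2 and the alkene carbon. The whole ethyl group travels as one unit; its terminal methyl group is untouched.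

The saddle point and the minima on either side of it were optimised at B3LYP-D3(BJ)/def2-SVP in the gas phase. The remaining levels are single points on those same structures. Questions to keep open while reading on: how high is the barrier for shifting a carbon group from carbon to nitrogen, what does the dispersion term do to it, and by how much does the number differ at each of the other levels?

Convention before any energy: what follows is electronic energy at B3LYP-D3(BJ)/def2-SVP in the gas phase wherever nothing else is named, with each barrier counted from the minimum at the reactant end of the path.

Shifts come before absolute values. Starting with the dispersion term, at B3LYP-D3(BJ)/def2-SVP, in electronic energy, the D3(BJ) dispersion term moves the barrier, counted from the minimum at the reactant end of the path, by 0.2 kcal/mol, which counts as about the same. Next level in line: set against B3LYP-D3(BJ)/def2-SVP, M06-2X/def2-TZVP//B3LYP-D3(BJ)/def2-SVP raises the barrier, counted from the minimum at the reactant end of the path, by 4.7 kcal/mol, both in electronic energy in the gas phase. And then the remaining one: set against B3LYP-D3(BJ)/def2-SVP, ωB97M-V/def2-TZVP//B3LYP-D3(BJ)/def2-SVP raises the barrier, counted from the minimum at the reactant end of the path, by 5.2 kcal/mol, both in electronic energy in the gas phase.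

Now the barriers themselves, same order of levels. For this ethyl shift, with the saddle point and the minima on both sides kept as optimised at B3LYP-D3(BJ)/def2-SVP, the barrier in electronic energy above the minimum at the reactant end of the path in the gas phase comes to 86.6 kcal/mol at B3LYP-D3(BJ)/def2-SVP, 86.8 kcal/mol at B3LYP/def2-SVP, 91.3 kcal/mol at M06-2X/def2-TZVP and 91.8 kcal/mol at ωB97M-V/def2-TZVP.

The reaction energies get their own paragraph, again level by level, and the question is where the charge-separated product lies relative to the reactant. At the geometry's own level the step has a reaction energy in electronic energy between the minima at the two ends of the path at B3LYP-D3(BJ)/def2-SVP in the gas phase that comes to 61.7 kcal/mol. Leaving out the dispersion term gives a reaction energy in electronic energy between the minima at the two ends of the path at B3LYP/def2-SVP//B3LYP-D3(BJ)/def2-SVP in the gas phase that comes to 62.2 kcal/mol. The third level yields a reaction energy in electronic energy between the minima at the two ends of the path at M06-2X/def2-TZVP//B3LYP-D3(BJ)/def2-SVP in the gas phase that comes to 69.0 kcal/mol. The fourth level comes out with a reaction energy in electronic energy between the minima at the two ends of the path at ωB97M-V/def2-TZVP//B3LYP-D3(BJ)/def2-SVP in the gas phase that comes to 71.1 kcal/mol.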